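The ring of atoms in which the bonds change has five members at the saddle point, and they come from the two partners of this reaction: `CCC/[C:1](C)=[S+:6]/[O-:8].c1coc([C:2]#[CH:3])n1>>CCC[C@@:1]1(C)[S:6][O:8][C:2](c2ncco2)=[CH:3]1`. Three of those atoms lie in `CCC/[C:1](C)=[S+:6]/[O-:8]`: C1, which carries a methyl group and a propyl group, is double-bonded to S6, and S6 carries O8. As drawn, S6 bears a formal positive charge and O8 a formal negative charge. The other two atoms lie in `[CH:3]#[C:2]c1ncco1`: C2 and C3 are the ends of a carbon-carbon triple bond, C3 bears a hydrogen, and C2 stands on the oxazole ring, at the ring carbon between its oxygen and its nitrogen. The chain C1, S6, O8 thus offers two ends, and the triple bond offers two ends. In this step C1 meets C3, the carbon with the hydrogen, and O8 meets C2, the carbon with the oxazole. Two bonds form, C1-C3 and O8-C2. C1-S6 drops to a single bond, and C3-C2 drops to a double bond. The product is `CCC[C@:1]1(C)[CH:3]=[C:2](c2ncco2)[O:8][S:6]1`, in which C1, S6, O8, C2 and C3 stand in one ring and the formal charges of the sulfur and oxygen atoms are gone. C1 ends up with four different groups: methyl, propyl, S6 and C3.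

No structure was relaxed in a solvent: each number there rests on single points at the gas-phase geometries and is set against the gas phase; energies are electronic, at B3LYP-D3(BJ)/def2-SVP, the barrier counted from the complex of the two partners; 0.5 kcal/mol or less counts as about the same. For the step that joins these two partners, the calculation finds a barrier of 20.1 kcal/mol in the gas phase. C3 keeps its hydrogen in the product. With the conductor-like model, acetonitrile lowers the barrier by 0.9 kcal/mol; toluene lowers it by 0.4 kcal/mol: the second counts as about the same as in the gas phase. The oxazole ring stands on C2 in reactant and product alike. With SMD, acetonitrile lowers the barrier by 1.3 kcal/mol; toluene lowers it by 0.5 kcal/mol: the second counts as about the same as in the gas phase. The methyl and propyl groups stay on C1 in the product. The conductor-like model and SMD lie within 0.5 kcal/mol of each other in the barrier, for each solvent. Charges are IAO charges. The labelled atoms are, as drawn, C1, S6 and O8 of the sulfur-bearing reactant and C2 and C3 of the triple bond; at them C1-C3 and O8-C2 form, C1-S6 drops to a single bond, C3-C2 drops to a double bond, and S6-O8 stands single as drawn on both sides. Signs aside, the labelled atoms bear 0.31 e less charge at the transition state than at the reactant end of the path. Take 100 steps computed alike whose labelled atoms bear over 0.10 e less charge, signs aside, at the transition state: acetonitrile in the conductor-like model lowers the barrier in 31 of them, leaves it about the same in 36 and raises it in 33; this step is among the 31 with the lower barrier; in SMD acetonitrile lowers this step's barrier. B3LYP-D3(BJ)/def2-SVP puts this step's gas-phase barrier too low: on the same geometries ωB97M-V/def2-TZVP gives 27.4 kcal/mol.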